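What happens to the atoms in this step, how high is its barrier, and what should I allow for on a next step of its class?

In the reaction as drawn, `C[c:8]1[n:7][cH:9][c:4](O)[n:1]1N>>C[C:8]1=[N:7][CH:9]1/[C:4](O)=[N:1]/N`, C8 carries a methyl group, N1 carries an amino group, C4 carries a hydroxy group and C9 carries a hydrogen, while N7 bears nothing beyond its two ring neighbours.

Steps of two public data sets, computed anew, with the same pattern of forming, breaking and order-changing bonds between the same elements make up its class.

Let us take the reactant as a whole. It is an imidazole: a five-membered ring of three carbons and two nitrogens, with three substituents and one ring hydrogen. Go round it by label: N1 is joined to C8 and to C4, C8 is joined to N7, N7 is joined to C9, and C9 is joined to C4. The amino group therefore stands on the ring nitrogen between the methyl-bearing carbon and the hydroxy-bearing carbon.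

Comparing the two sides of the arrow, you can see that the formula stays the same. The methyl, amino and hydroxy groups stay on their atoms, and so does the hydrogen on C9. All the change lies in the ring bonds. One bond breaks, one forms and four change order.

N1-C8 breaks, and the five-membered ring opens at that bond. C8-C9 forms, joining the two carbons that flank N7. C8-N7 rises to a double bond, and C9-N7 drops to a single bond. C4-C9 drops to a single bond, and N1-C4 rises to a double bond.

The product holds a new three-membered ring, an azirine, made of two carbons and one nitrogen. Its side chain is new as well: an open chain on C9 that ends in the amino group.

Electronic energies in the gas phase, barriers from the minimum at the reactant end of the path; both levels on geometries from B3LYP-D3(BJ)/def2-SVP.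

87.9 kcal/mol at M06-2X/def2-TZVP, 86.2 kcal/mol at ωB97M-V/def2-TZVP: this step's barrier moves by -1.7 kcal/mol between the two.

Among the 52 steps of its class computed alike the median move is -1.0 kcal/mol; between -1.5 kcal/mol and -0.6 kcal/mol lie eight of ten: this step lies under the lower end of that span.

The barrier at M06-2X/def2-TZVP with the class's median added came within 0.5 kcal/mol of the barrier at ωB97M-V/def2-TZVP in eight of ten or more of these steps: allow for as much on a next step of the class.

On this step itself 87.9 kcal/mol with the median added gives 86.9 kcal/mol, 0.7 kcal/mol from the 86.2 kcal/mol at ωB97M-V/def2-TZVP: outside that allowance; with nothing added the two barriers lie 1.7 kcal/mol apart; this step is itself among the 52 steps counted.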